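What is each labelled atom before anything changes? `C=[C:2](C/[CH:6]=[CH:5]\O)[CH:3]=O>>C=[C:2]1C[CH:6]1[CH:5](O)[CH:3]=O` is the first reaction, and `C=[CH:10]C[C:13]#[C:9][NH2:1]>>C=[C:10]1C[CH:13]1[C-:9]=[NH2+:1]` is the second.

Four atoms carry labels in the first reaction, all of them carbon. C2 is an alkene carbon: it is doubly bonded to a terminal methylene carbon and singly bonded to C3 and to an unlabelled methylene link in the chain. C3 is the carbon of an aldehyde group, bearing its hydrogen and its oxygen, and it hangs on C2. C6 is an alkene carbon joined to the methylene link. C5 is its partner in the double bond, and C5 bears a hydroxyl group, giving an enol at this end of the chain.

Five atoms are named in the second reaction, and they are not all carbon. N1 is the nitrogen of an amino group, and it sits on C9. C9 is one end of a carbon-carbon triple bond and C13 is the other. C13 is joined to an unlabelled methylene link. C10 stands at the far side of that link: it is an alkene carbon, doubly bonded to a terminal methylene carbon, and it holds H10. H10 is the one hydrogen in either reaction that is named; it takes its name from C10 and carries no label in the drawing.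

Take nothing on trust and recount the changes, atom by atom. In the first reaction two bonds form and one breaks. C2-C6 forms and closes a three-membered ring of C2, the methylene link and C6. The terminal methylene stays on C2 and now stands outside that ring. C2-C3 breaks and C3-C5 forms, and the aldehyde group has moved from C2 to C5. C5-C6 drops to a single bond. C5 ends as a saturated carbon bearing the hydroxyl group, the aldehyde group, its hydrogen and C6. In the calculation the reacting atoms form a ring of four atoms at the saddle point.

The second reaction also has two bonds that form and one that breaks. C10-C13 forms and closes a three-membered ring of C10, the methylene link and C13. The terminal methylene stays on C10, outside the ring. C10-H10 breaks and C13-H10 forms, and the hydrogen has moved from C10 to C13. C9-C13 drops to a single bond. N1-C9 rises to a double bond. The product as drawn carries a formal positive charge on N1 and a formal negative charge on C9. At the saddle point three of the five named atoms form a ring, and a bond that changes lies outside it.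

Now lay the two drawings side by side. Both start as open chains with a terminal methylene on an alkene carbon and a methylene link that stays in place. Both end with a three-membered carbon ring bearing an outer methylene. The differences are several, and all of them stay in view. The first chain holds six carbons and two oxygens, the second five carbons and a nitrogen. The first reaction moves an aldehyde group, the second a hydrogen. The first starts with a carbon-oxygen double bond and two carbon-carbon double bonds, the second with a carbon-carbon double bond and a triple bond. The first ends free of formal charges, the second with two of them. Bonds to hydrogen in the first reaction sit on the methylene carbons, on C3, C5 and C6, and on the oxygen of the hydroxyl group. In the second reaction they sit on the methylene carbons, on C10 and on N1.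

Checked against both drawings, one or more of the bonds that form or break in the second reaction end at a hydrogen atom, in the first reaction none does; both start from one molecule and end as one; the two are paired because their electronic barriers lie within 5.0 kcal/mol, their heavy atoms within three, they share no molecule and are not of one class. The level is ωB97M-V/def2-TZVP on geometries from B3LYP-D3(BJ)/def2-SVP in the gas phase throughout; each barrier is counted from the minimum at the reactant end of the path. Zero-point and thermal terms come from a frequency calculation at B3LYP-D3(BJ)/def2-SVP, at 298.15 K. From electronic energy to free energy, the first reaction's barrier in kcal/mol reads 78.8 (electronic energy), 76.7 (zero-point energy added), 76.0 (enthalpy), 78.3 (free energy, harmonic, 1 atm), 77.8 (free energy, low modes after Grimme, 1 M). From electronic energy to free energy, the second reaction's barrier in kcal/mol reads 79.4 (electronic energy), 76.1 (zero-point energy added), 75.4 (enthalpy), 77.2 (free energy, harmonic, 1 atm), 76.9 (free energy, low modes after Grimme, 1 M). A move of the standard state from 1 atm to 1 M changes neither free-energy barrier: one species goes in and one saddle point comes out in each reaction. The low modes' treatment after Grimme moves the first reaction's barrier by -0.5 and the second's by -0.3 kcal/mol in the last step, apart from the standard state.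

The two barriers lie within 1.0 kcal/mol of each other at both ends of the series, in electronic energy and in free energy (low modes after Grimme, 1 M). Zero-point energy changes the first reaction's barrier less the second's by +1.2, the step to enthalpy by 0.0, the step to free energy by +0.5 and the last step by -0.2 kcal/mol: +1.5 kcal/mol in all, from -0.6 kcal/mol in electronic energy to +0.9 kcal/mol in free energy (low modes after Grimme, 1 M); a plus raises the first reaction's barrier against the second's. Of the four steps zero-point energy moves the gap most; that step leads in 74 of every 100 pairs of this kind (a hydrogen at the changing bonds in one reaction alone; both from one molecule to one) chosen as this one is, computed alike, in which one step leads at all. Adding zero-point energy moves the second reaction's barrier by -3.3 and the first reaction's by -2.1 kcal/mol: the second reaction's step is the lower.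

C10-H10 breaks at the alkene part of the second reaction's chain, on the carbon that holds the terminal methylene. Before anything changes the first reaction has eight bonds to hydrogen as drawn, the second seven. Above 2,500 cm-1 the first reaction has eight modes in the reactant and eight at the saddle point, the second seven and six; in both the first count equals the number of bonds to hydrogen atoms; the second reaction has one such mode fewer at its saddle point and one bond to hydrogen that breaks, C10-H10; the first reaction has none fewer and none that breaks. Of the two zero-point steps the modes above 2,500 cm-1 give -0.1 in the first reaction and -4.5 kcal/mol in the second, the lower in the second reaction; all other modes together give -2.0 in the first and +1.2 kcal/mol in the second. In this pair, as in 79 of 100 of its kind, the lower zero-point step is that of the reaction with a hydrogen among the atoms whose bonds form or break; here every pair of the kind is counted, whichever step leads, and only the two zero-point steps are compared. Stretches of bonds to hydrogen make up the modes above 2,500 cm-1; the second reaction's saddle point has one such stretch fewer than the reactant, that of the bond to hydrogen that breaks, and that stretch's zero-point energy comes off the barrier; all other modes together close again 3.2 kcal/mol of the gap of 4.4 kcal/mol that the modes above 2,500 cm-1 put between the two zero-point steps.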